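`CC[C:5](=[CH2:1])[O:3][B:2](C)C.C[CH:4]=[O:6]>>CC[C:5]([CH2:1][C@@H:4](C)[O:6][B:2](C)C)=[O:3]`

`COC[C:5](=[CH2:1])[O:3][B:2](C)C.C[CH:4]=[O:6]>>COC[C:5]([CH2:1][C@H:4](C)[O:6][B:2](C)C)=[O:3]`

One class holds both reactions shown: taken from left to right as drawn, either one is an aldol addition of a boron enolate to an aldehyde over a ring of six in which boron passes from the enolate's oxygen to the aldehyde's.

Both reactions share the aldehyde, the boron atom B2 with its two methyl groups, and the labels of the reacting atoms. On the left-hand side of each stand two separate molecules: the aldehyde, in which C4 carries a methyl group and a hydrogen and is double-bonded to O6, and a boron enolate, in which the terminal methylene carbon C1 is double-bonded to C5, and C5 is bonded to O3, which is bonded to B2. On the right-hand side of each stands one molecule, a ketone that carries the boron-bound oxygen O6 on C4. The right-hand side has two bonds that the left-hand side lacks, C1-C4 and B2-O6, and O3-B2 is gone. C5-O3 is single on the left-hand side and double on the right-hand side, while C1-C5 and O6-C4 are double on the left-hand side and single on the right-hand side. The one changed group is the substituent on C5: an ethyl group in the ethyl member, a methoxymethyl group in the methoxymethyl member. On both sides of both reactions this group stands directly on C5, an atom whose bonds to C1 and O3 differ between the two sides.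

Lower means further towards the negative; at 1.0 kcal/mol or less apart, two reaction energies are too close to call; the four reaction energies are electronic energies, computed at B3LYP-D3(BJ)/def2-SVP; either member's reaction energy is a difference between the separate, relaxed molecules of the two sides: right-hand side less left-hand side; the four numbers rest on the structures optimised in the gas phase. In the gas phase the ethyl member shows a reaction energy of -32.0 kcal/mol, the methoxymethyl member one of -31.0 kcal/mol; with a difference of 1.0 kcal/mol no lower member is named. In a conductor-like polarizable continuum model of toluene the reaction energy of the ethyl member is -31.4 kcal/mol and that of the methoxymethyl member -30.0 kcal/mol; the two differ by 1.4 kcal/mol, with the ethyl member the lower. The difference, the methoxymethyl member's reaction energy less the ethyl member's, is what a formal exchange would cost or give: the methoxymethyl member's reaction forwards together with the ethyl member's backwards. The shifts from the gas phase to the conductor-like model of toluene are +0.6 kcal/mol (the ethyl member) and +1.0 kcal/mol (the methoxymethyl member); with its sign, the difference is +1.0 kcal/mol before and +1.4 kcal/mol after the change, 0.4 kcal/mol apart. For this class the count runs over 43 pairs, which draw on 38 reactions: one reaction energy shifts by 0.5 kcal/mol and a pair's difference by 0.2 kcal/mol (median sizes); in eight pairs out of ten the difference changes by 0.6 kcal/mol at most; a lower member can be named in the gas phase in 29 pairs: in the conductor-like model of toluene the same member is lower in 27, the other in none, and the call is too close in 2; the pairs counted for the class include this pair. Given a further pair from this class, take the difference as it stands in the gas phase and use that value in the conductor-like model of toluene: eight pairs out of ten stay within 0.6 kcal/mol; in 27 of the 29 ranked pairs the lower member stays the same; single reaction energies are shifted at least twice as much, 0.5 kcal/mol against 0.2 kcal/mol in the median; what is measured is the change of medium, not the error of the continuum model. The rule, applied to this pair, misses by 0.4 kcal/mol, within the 0.6 kcal/mol allowed; and a ranking is possible in the conductor-like model of toluene (the ethyl member lower) but not in the gas phase.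

How often such an estimate holds was counted on some computed cases of the class; for further cases it may hold less often.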